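Notes to self: azide plus terminal alkyne, one group varied. Start from the drawing: `CC[N:5]=[N+:7]=[N-:6].Fc1cccc([C:9]#[CH:8])c1>>CC[n:5]1[n:7][n:6][cH:8][c:9]1-c1cccc(F)c1`. The azide `CC[N:5]=[N+:7]=[N-:6]` has its ethyl group on N5, while the far end N6 carries no substituent. The alkyne `[CH:8]#[C:9]c1cccc(F)c1` has a hydrogen on C8 and the 3-fluorophenyl group on C9. Two new bonds are drawn, N5-C9 and N6-C8, and the product ring has five atoms. The ethyl group on N5 and the group on C9 end up on neighbouring ring atoms. The one change is the group on C9, an atom that gains a bond: the partner alkyne `C#Cc1ncco1` has an oxazol-2-yl group there, joined through the ring carbon that stands between the ring nitrogen and the ring oxygen.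

The forecaster reasoned that the barrier would depend on the match between the filled azide orbital, which it mistakenly took to be centred on N6 (the larger lobe is on the substituted nitrogen, N5), and the empty alkyne orbital with its larger lobe on C8. It expected the meta fluorine to act on the alkyne only mildly. The forecaster judged the oxazole attachment carbon strongly electron-deficient and well conjugated with the triple bond. It expected that group to lower the empty orbital noticeably further than the fluorinated ring would. The forecaster reasoned as well that the oxazole would be slimmer near its attachment carbon and would leave the ethyl group on N5 more room. It expected the oxazol-2-yl member to have the lower barrier, by a limited gap because both groups would be conjugated rings of similar size.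

Conventions for what comes next: unless something else is named, an energy here is an electronic energy at ωB97M-V/def2-TZVP on geometries from B3LYP-D3(BJ)/def2-SVP in the gas phase and a barrier is counted from the separated molecules. The blind forecast that the oxazol-2-yl member would have the lower barrier holds: the barrier in electronic energy above the separated molecules at ωB97M-V/def2-TZVP//B3LYP-D3(BJ)/def2-SVP in the gas phase for the oxazol-2-yl member, 15.6 kcal/mol, is lower than that for the 3-fluorophenyl member, 18.0 kcal/mol. For the size of the effect, the barrier in electronic energy above the separated molecules at ωB97M-V/def2-TZVP//B3LYP-D3(BJ)/def2-SVP in the gas phase of the 3-fluorophenyl member lies 2.4 kcal/mol above that of the oxazol-2-yl member. The blind forecast of 1.8 kcal/mol for the gap by which the oxazol-2-yl member would lie below the other, both barriers taken in electronic energy above the separated molecules at ωB97M-V/def2-TZVP//B3LYP-D3(BJ)/def2-SVP in the gas phase, came out 0.6 kcal/mol too small, which counts as a hit.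

Now the transition states. The varied group stands on C9. The bond to ask about is N5-C9, then its partner N6-C8. Bond orders are Wiberg bond orders in the IAO basis, at B3LYP-D3(BJ)/def2-SVP. Starting with the distances, N5-C9 at the transition state of the oxazol-2-yl member, 2.20 Å, is longer than N6-C8, 2.16 Å. In the other member, N6-C8 at the transition state of the 3-fluorophenyl member, 2.13 Å, is shorter than N5-C9, 2.23 Å. Set against each other, the two members are about the same in the N5-C9 distance, the N6-C8 distance and the mean share of their change in bond order that the two forming bonds have made, all at the transition state. Each member's own bonds next: N6-C8 and N5-C9 are about equally far along at the transition state of the oxazol-2-yl member. Likewise, N6-C8 and N5-C9 are about equally far along at the transition state of the 3-fluorophenyl member. How evenly do the two bonds change? The synchronicity at the transition state of the 3-fluorophenyl member, 0.92, is smaller than that at the transition state of the oxazol-2-yl member, 0.99. And where on the path does the saddle point sit? The transition state is early in both members.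

Then the end of the step: the reaction energy in electronic energy between the separate, relaxed molecules of the two sides at ωB97M-V/def2-TZVP//B3LYP-D3(BJ)/def2-SVP in the gas phase for the 3-fluorophenyl member, -74.6 kcal/mol, is higher than that for the oxazol-2-yl member, -80.4 kcal/mol. Last, the barriers on the geometry method itself: the barrier in electronic energy above the separated molecules at B3LYP-D3(BJ)/def2-SVP in the gas phase for the oxazol-2-yl member, 9.6 kcal/mol, is lower than that for the 3-fluorophenyl member, 12.5 kcal/mol.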